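`FC(F)(F)[N:6]=[C:5]=[N:9]C(F)(F)F.C[C:3](=[O:7])[OH:8]`

Which bonds are new and which are gone on the product side of this step, and what stands at the reacting atoms? A trifluoromethyl group sits on each of the nitrogens N6 and N9 of the carbodiimide `FC(F)(F)[N:6]=[C:5]=[N:9]C(F)(F)F`, whose central carbon C5 carries no substituent beyond these two nitrogens. A methyl group sits on the carbonyl carbon C3 of acetic acid `C[C:3](=[O:7])[OH:8]`, and C3 also bears the carbonyl oxygen O7 and the hydroxyl oxygen O8, which holds the hydrogen H8. The product side is one molecule, `C[C:3]([O:7]/[C:5]([NH:6]C(F)(F)F)=[N:9]\C(F)(F)F)=[O:8]`.

As drawn, from left to right, this step is an addition of a carboxylic acid to a carbodiimide over a ring of six, giving the O-acylisourea.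

The atoms of that ring, in sequence, are C5, O7, C3, O8, H8 and N6. Two bonds are new on the product side: C5-O7 and N6-H8. One bond is gone: O8-H8, and H8 passes from O8 to N6. N6-C5 drops to a single bond. O7-C3 also drops to a single bond, and C3-O8 rises to a double bond. The two oxygens of the acid thereby exchange roles: O7 is the bridging oxygen of the product, bonded to both C3 and C5, and O8 is its carbonyl oxygen. N6 and N9 are alike in the carbodiimide, and they differ in the product, where N6 bears the former H8 and N9 bears no hydrogen. The neighbours of C5 in the product are O7, N6 and N9, all three of them heteroatoms.

The two levels differ in how the energy is computed, not in the structures: the geometries are those of B3LYP-D3(BJ)/def2-SVP; the comparison is of electronic energies in the gas phase; reaction energies are differences between the separate, relaxed molecules of the two sides. For this step the calculation gives a reaction energy of -24.3 kcal/mol at B3LYP-D3(BJ)/def2-SVP and of -17.8 kcal/mol at B3LYP-D3(BJ)/def2-TZVP, a shift of +6.5 kcal/mol. Over 49 counted steps of this class, shifts run from +6.1 kcal/mol to +7.3 kcal/mol in eight cases of ten, with a median of +6.5 kcal/mol; this step is among those counted and lies inside that span. On a further step of the class, add 6.5 kcal/mol to its reaction energy at B3LYP-D3(BJ)/def2-SVP to estimate the one at B3LYP-D3(BJ)/def2-TZVP, allowing 0.8 kcal/mol (how far that span reaches from its median); it is the shift's spread that the margin measures: how near either level comes to the true value is another matter. On this step -24.3 kcal/mol plus 6.5 kcal/mol gives -17.8 kcal/mol, which is the value computed at B3LYP-D3(BJ)/def2-TZVP to the tenth.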